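In `O=[C:6]1[CH2:8][C@:5](c2ccc(Br)cc2)(C(F)(F)F)[O:9]1>>O=[C:6]=[CH2:8].FC(F)(F)[C:5](c1ccc(Br)cc1)=[O:9]` two bonds have to break, C8-C5 and O9-C6, and none has to be made. As drawn, from left to right, this step is a [2+2] cycloreversion of a beta-lactone to a ketene and a carbonyl compound.

Notes to self on what is drawn. One molecule goes in and two come out, and no atom carries a formal charge on either side. The reactant `O=[C:6]1[CH2:8][C@:5](c2ccc(Br)cc2)(C(F)(F)F)[O:9]1` is a four-membered ring of C6, C8, C5 and O9. C6 is the lactone carbonyl carbon: it carries the exocyclic oxygen and is bonded to the ring oxygen O9 and to C8. C8 is a methylene carbon with two hydrogens, and it links C6 to C5. C5 is the stereocentre, with four different partners: O9, C8, a phenyl ring with bromine in the para position, and a trifluoromethyl group.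

Now the fragments. C6 and C8 leave with the exocyclic oxygen as ketene, `[CH2:8]=[C:6]=O`, and C8-C6 rises to a double bond. C6 ends up bound to two atoms, with a double bond on each side. The other fragment is the ketone `[O:9]=[C:5](c1ccc(Br)cc1)C(F)(F)F`, where C5-O9 rises to a double bond. O9 starts as a ring oxygen between two carbons and ends as a carbonyl oxygen on C5. C5 ends up with three partners, and neither product has a stereocentre.

Barriers are heights above the reactant at its lowest located minimum; the level is B3LYP-D3(BJ)/def2-SVP throughout, and the kind of energy is electronic; nothing was optimised in a solvent model: the gas-phase geometries are kept, and the energy in such a model is computed on them as they are. From a conductor-like polarizable continuum model of acetonitrile to the SMD (solvation model based on density) continuum model of acetonitrile this step's barrier goes from 54.9 kcal/mol to 55.8 kcal/mol, a shift of +0.9 kcal/mol with the change of model. Taking the 167 counted steps of the class together, the shifts centre on a median of +0.5 kcal/mol, with eight of ten inside +0.3 kcal/mol to +0.8 kcal/mol; this step is one of the counted; it lies above that span. With a further step of the class in view, the class's rule gives that step's barrier in the SMD model of acetonitrile as the one in the conductor-like model of acetonitrile plus 0.5 kcal/mol; the margin that goes with the estimate is 0.3 kcal/mol (so far does the span reach from its median); the margin speaks of the shift alone and leaves open whether either model is right; the margin of this class is larger than half of its median shift (0.3 kcal/mol against 0.5 kcal/mol): in eight of ten counted steps the barrier shifts the same way, by +0.3 kcal/mol at one end and +0.8 kcal/mol at the other. Worked through for this step, 54.9 kcal/mol plus 0.5 kcal/mol equals 55.4 kcal/mol; in the SMD model of acetonitrile the calculation finds 55.8 kcal/mol, so that 0.4 kcal/mol lies between the two, outside the margin; had nothing been added, 0.9 kcal/mol would lie between the two.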